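Start with what is drawn, the groups on the reacting atoms. The nitro member is `O=S(=O)(c1ccccc1)[N:3]=[N+:7]=[N-:8].C/[CH:5]=[CH:2]\[N+](=O)[O-]>>C[C@H:5]1[N:8]=[N:7][N:3](S(=O)(=O)c2ccccc2)[C@H:2]1[N+](=O)[O-]`, and the cyanomethyl member is `O=S(=O)(c1ccccc1)[N:3]=[N+:7]=[N-:8].C/[CH:5]=[CH:2]\CC#N>>C[C@@H:5]1[N:8]=[N:7][N:3](S(=O)(=O)c2ccccc2)[C@@H:2]1CC#N`. In both, the azide carries its phenylsulfonyl group on N3, and N8 is its bare far end. The alkene carbons are C2 and C5. C5 carries a methyl group in both members, and C2 carries the group that varies. N3-C2 and N8-C5 are the new bonds, and they close a five-membered ring of N3, N7, N8, C5 and C2. The change therefore sits on C2, an atom that gains a bond. In the nitro member the nitrogen of the group is attached straight to C2, and in the cyanomethyl member a methylene stands between C2 and the cyano group.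

From these structures the forecaster reasoned that the azide would be the electron-poor partner and would want an electron-rich alkene. The methylene should insulate the cyano group, so the cyanomethyl alkene should stay a reasonably good donor. The nitro group should pull the alkene's occupied orbital down, and it should leave a poor match with the azide in both directions. The forecaster thought that the nitro group's conjugation with the alkene would be lost as C2 pyramidalized, and that this would add to the cost of reaching the transition state. The forecaster expected the cyanomethyl member to have the lower barrier, and it guessed a value for the gap between the two.

Unless something else is named, an energy here is an electronic energy at ωB97M-V/def2-TZVP on geometries from B3LYP-D3(BJ)/def2-SVP in the gas phase, and a barrier is counted from the separated molecules. The blind forecast that the cyanomethyl member would have the lower barrier holds: the barrier in electronic energy above the separated molecules at ωB97M-V/def2-TZVP//B3LYP-D3(BJ)/def2-SVP in the gas phase for the nitro member, 21.7 kcal/mol, is higher than that for the cyanomethyl member, 18.2 kcal/mol. On the size of the gap: the blind forecast of 5.0 kcal/mol for the gap by which the cyanomethyl member would lie below the other, both barriers taken in electronic energy above the separated molecules at ωB97M-V/def2-TZVP//B3LYP-D3(BJ)/def2-SVP in the gas phase, came out 1.5 kcal/mol too large, which counts as a hit.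

Swap the nitro group on C2 for the cyanomethyl group and, in the calculation, the barrier in electronic energy above the separated molecules at ωB97M-V/def2-TZVP//B3LYP-D3(BJ)/def2-SVP in the gas phase of the cyanomethyl member lies 3.5 kcal/mol below that of the nitro member. A second reading of the two barriers comes from the method that made the geometries: the barrier in electronic energy above the separated molecules at B3LYP-D3(BJ)/def2-SVP in the gas phase for the nitro member, 14.1 kcal/mol, is higher than that for the cyanomethyl member, 9.9 kcal/mol.

Now the transition states, starting at the carbon that carries the change. For the bond to C2, N3-C2 at the transition state of the nitro member, 2.11 Å, is shorter than that bond at the transition state of the cyanomethyl member, 2.16 Å. Then comes the bond to the carbon with the methyl group: N8-C5 at the transition state of the nitro member, 2.04 Å, is shorter than that bond at the transition state of the cyanomethyl member, 2.12 Å. Within each member, N8-C5 at the transition state of the nitro member, 2.04 Å, is shorter than N3-C2, 2.11 Å, while N3-C2 at the transition state of the cyanomethyl member, 2.16 Å, is longer than N8-C5, 2.12 Å. By bond order is meant the Wiberg bond order in the IAO basis, at B3LYP-D3(BJ)/def2-SVP. On that measure, the two members are about the same in the share of its change in bond order that N3-C2 has made and the share of its change in bond order that N8-C5 has made, all at the transition state. The transition state is early in both members. With the ring closed, the reaction energy in electronic energy between the separate, relaxed molecules of the two sides at ωB97M-V/def2-TZVP//B3LYP-D3(BJ)/def2-SVP in the gas phase for the nitro member, -32.1 kcal/mol, and that for the cyanomethyl member, -31.9 kcal/mol, are about the same.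

Does the N8-C5 distance at the transition state go along with the barrier here?

In this pair the lower barrier in electronic energy above the separated molecules at ωB97M-V/def2-TZVP//B3LYP-D3(BJ)/def2-SVP in the gas phase goes with the longer N8-C5 distance at the transition state.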